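Which bonds change when this open chain closes to a ring: `CO[C:4](=[O:9])[N-:1][N+:8]#[C:2]c1ccoc1>>CO[c:4]1[o:9][c:2](-c2ccoc2)[n:8][n:1]1`?

Nothing has to be broken outright, and one bond has to be made: C2-O9, joining the carbon at one end of the chain to the carbonyl oxygen at the other. The step drawn here, read from left to right, is a ring closure of an N-acyl nitrile imine to a 1,3,4-oxadiazole. The ring closes through the carbonyl oxygen of the alkoxycarbonyl group on nitrogen, not through that group's alkoxy oxygen.

The reactant, `CO[C:4](=[O:9])[N-:1][N+:8]#[C:2]c1ccoc1`, has the five atoms O9, C4, N1, N8 and C2 in a row. C4 is the carbonyl carbon, and besides O9 and N1 it bears a methoxy group. N1 carries a formal negative charge and N8 a formal positive charge. C2 is bonded to N8 by a triple bond and bears a furan ring, attached through a ring carbon that is not adjacent to the furan oxygen. The product, `CO[c:4]1[n:1][n:8][c:2](-c2ccoc2)[o:9]1`, is a neutral five-membered ring with two adjacent nitrogens, N1 and N8, and with O9 as the ring oxygen between C2 and C4. With that ring written in alternating bonds, N1-C4 rises to a double bond, C2-N8 is drawn double where the reactant has it triple, and C4-O9 drops to a single bond.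

Barriers are heights above the reactant at its lowest located minimum; the structures are the gas-phase ones throughout, and a solvent model is laid on them in single-point calculations; the level is B3LYP-D3(BJ)/def2-SVP throughout, and the kind of energy is electronic. This step's barrier stands at 11.3 kcal/mol in the gas phase and at 11.6 kcal/mol in a conductor-like polarizable continuum model of acetonitrile: the change of medium shifts the barrier by +0.3 kcal/mol. With 134 steps of this class counted, the median of the shifts is +1.5 kcal/mol, and +0.6 kcal/mol to +1.9 kcal/mol is the span of eight in ten; this step belongs to those counted and lies below that span. Where a further step of this class comes in, the barrier in the conductor-like model of acetonitrile is estimated as the one in the gas phase plus 1.5 kcal/mol, in most cases within 0.9 kcal/mol, the farthest that the span runs from its median; the margin tells how well the one medium's barrier can stand in for the other's, nothing on the continuum model's accuracy; more than half of the median shift is margin here (0.9 kcal/mol of 1.5 kcal/mol): the direction carries to a further step, the size much less so. On the present step 11.3 kcal/mol plus 1.5 kcal/mol comes out at 12.8 kcal/mol; the barrier computed in the conductor-like model of acetonitrile is 11.6 kcal/mol; the gap, 1.2 kcal/mol, lies outside the margin; the barrier in the gas phase, left as it is, lies 0.3 kcal/mol from the value computed in the conductor-like model of acetonitrile: nearer than the rule's estimate.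

How often such an estimate holds was counted on some computed cases of the class; for further cases it may hold less often.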